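`CC/[CH:1]=[N+:6](/C)[O-:4].FC[C:7]#[CH:5]>>CC[C@@H:1]1[N:6](C)[O:4][C:7](CF)=[CH:5]1`

`CC/[CH:1]=[N+:6](/C)[O-:4].FC(F)(F)C[C:7]#[CH:5]>>CC[C@H:1]1[N:6](C)[O:4][C:7](CC(F)(F)F)=[CH:5]1`

One class holds both reactions shown: taken from left to right as drawn, either one is a 1,3-dipolar cycloaddition of a nitrone to an alkyne.

The same nitrone stands on the left-hand side of the fluoro member and of the trifluoromethyl member: C1 carries an ethyl group and one hydrogen and is double-bonded to N6; N6 carries a methyl group and the formal positive charge; O4, bonded to N6, carries the formal negative charge. The second molecule on the left is a terminal alkyne, with hydrogen on C5 and a methylene carbon on C7. On the right-hand side of each reaction stands one neutral molecule with a ring of five atoms: C1, N6, O4, C7 and C5. Two bonds form, C1-C5 and O4-C7, and the drawing shows no bond broken. C1-N6 drops to a single bond, and C5-C7, a triple bond on the left, is a double bond on the right. The one changed group stands on the methylene carbon: a fluorine atom in the fluoro member, a trifluoromethyl group in the trifluoromethyl member. On both sides that methylene carbon is bonded to C7, which places the changed group one atom further off from C7.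

At neither level is a structure relaxed again: reactants and products stand as optimised at B3LYP-D3(BJ)/def2-SVP; neither the kind of energy nor the medium changes: each number is an electronic reaction energy in the gas phase; lower means further towards the negative; at 1.0 kcal/mol or less apart, two reaction energies are too close to call; for both members the reaction energy is taken between the separate, relaxed molecules of the two sides, right-hand side less left-hand side.

At B3LYP/def2-SVP the fluoro member shows a reaction energy of -45.6 kcal/mol, the trifluoromethyl member one of -44.3 kcal/mol; the fluoro member's reaction energy is the lower of the two, by 1.3 kcal/mol.

The fluoro member has a reaction energy of -51.5 kcal/mol at B3LYP-D3(BJ)/def2-SVP, the trifluoromethyl member one of -51.6 kcal/mol, 0.1 kcal/mol from each other: no lower member is named.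

Subtracting the fluoro member's reaction energy from the trifluoromethyl member's gives the energy of a formal exchange: the trifluoromethyl member's reaction forwards, the fluoro member's backwards.

The step from B3LYP/def2-SVP to B3LYP-D3(BJ)/def2-SVP changes the reaction energy of the fluoro member by -5.9 kcal/mol and that of the trifluoromethyl member by -7.3 kcal/mol; that takes the difference from +1.3 kcal/mol to -0.1 kcal/mol: a change of 1.4 kcal/mol.

The count for this class covers 301 pairs built from 307 reactions: by size, reaction energies shift by 6.6 kcal/mol in the median and differences change by 0.6 kcal/mol; eight in ten differences change by no more than 1.3 kcal/mol; 211 pairs can be ranked at B3LYP/def2-SVP, and at B3LYP-D3(BJ)/def2-SVP the ranking is unchanged in 178, reversed in none and lost, as too close, in 33; this pair was itself counted.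

For one more pair from the class, carry the difference at B3LYP/def2-SVP over unchanged; eight times out of ten the difference at B3LYP-D3(BJ)/def2-SVP lies within 1.3 kcal/mol of that; in 178 of the 211 ranked pairs the lower member stays the same; for a single reaction energy the median shift is 6.6 kcal/mol, two times the difference's 0.6 kcal/mol or more; agreement between the two settings is counted; the accuracy of either level is a separate matter.

For this pair the rule is off by 1.4 kcal/mol, a miss outside the 1.3 kcal/mol that covers eight pairs in ten; the ranking that can be given at B3LYP/def2-SVP, with the fluoro member lower, is too close to call at B3LYP-D3(BJ)/def2-SVP.

How often such an estimate holds was counted on some computed cases of the class; for further cases it may hold less often.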